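`C/[C:6](O)=[C:3](C)\[CH:8]=[CH:7]/N>>C[C@@:6]1(O)[C@H:7](N)[CH:8]=[C:3]1C` is the first reaction, and `C[C:11](C)=[C:12](O)[NH:13][CH3:1]>>C[CH:11](C)/[C:12](O)=[NH+:13]\[CH2-:1]` is the second reaction. Each arrow starts from a single molecule and points to a single molecule, with nothing added along the way.

What goes into the first reaction is `C/[C:6](O)=[C:3](C)\[CH:8]=[CH:7]/N`, an open chain of four carbon atoms with two double bonds and one single bond between them, a diene. Read along the chain, the atoms are C6, C3, C8 and C7. C6 is one end of the chain and bears a methyl group and a hydroxyl group. C3, its neighbour across the double bond, bears a second methyl group. C8 has one hydrogen, and C7 at the other end has one hydrogen and an amino group. One end of the diene is an enol, the other an enamine. Counting the bonds to hydrogen off the drawing gives three in each methyl group, one in the hydroxyl group, two in the amino group and one each at C8 and C7, eleven in all.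

The two ends of the chain meet. C6-C7 forms, and it is the one new bond of the drawing. The three bonds of the old chain change with it: C6-C3 drops to a single bond, C3-C8 rises to a double bond, and C8-C7 drops to a single bond. At the saddle point the reacting atoms form a ring of four. The drawing has a bond that forms and none that breaks. What comes out is `C[C@@:6]1(O)[C@H:7](N)[CH:8]=[C:3]1C`, a cyclobutene. Its ring of four carbon atoms was not there at the start. The ring holds one double bond, with the methyl group of C3 on it. C6 keeps its methyl and hydroxyl groups, and C7 keeps its hydrogen and its amino group. Both are drawn as stereocentres in the product. Every bond to hydrogen of the starting diene is still in place in the cyclobutene, on the same atom.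

Each barrier is counted from the minimum at the reactant end of the path; all stand at ωB97M-V/def2-TZVP on geometries from B3LYP-D3(BJ)/def2-SVP in the gas phase. Zero-point and thermal terms come from a frequency calculation at B3LYP-D3(BJ)/def2-SVP, at 298.15 K. From electronic energy to free energy, the first reaction's barrier in kcal/mol reads 49.2 (electronic energy), 47.9 (zero-point energy added), 47.5 (enthalpy), 48.5 (free energy, harmonic, 1 atm), 48.4 (free energy, low modes after Grimme, 1 M).

What goes into the second reaction is `C[C:11](C)=[C:12](O)[NH:13][CH3:1]`. Its core is one carbon-carbon double bond, between C11 and C12. C11 bears two methyl groups. C12 bears a hydroxyl group and the nitrogen N13. N13 in turn bears one hydrogen and a methyl group, whose carbon is C1. H1 is one of the three hydrogens on C1. The bonds to hydrogen come to six in the two methyl groups on C11, one in the hydroxyl group, one on N13 and three on C1, again eleven.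

Here a hydrogen changes its place. C1-H1 breaks and C11-H1 forms, which takes H1 from the methyl carbon on nitrogen to the alkene carbon with the two methyl groups. In the chain, N13 and C12 lie between these two carbon atoms. C12-C11 drops to a single bond. What comes out is `C[CH:11](C)/[C:12](O)=[NH+:13]\[CH2-:1]`. C11 now has a hydrogen and two methyl groups, which makes it the middle of an isopropyl group. C12 keeps its hydroxyl group and is drawn with a double bond to N13, which carries a formal positive charge. C1 is left with two hydrogens and a formal negative charge, and its link to N13 is drawn single on both sides of the arrow. The product is an open chain, with two formal charges that the starting molecule lacks.

From electronic energy to free energy, the second reaction's barrier in kcal/mol reads 52.2 (electronic energy), 49.0 (zero-point energy added), 48.5 (enthalpy), 49.9 (free energy, harmonic, 1 atm), 49.8 (free energy, low modes after Grimme, 1 M). From 1 atm to 1 M neither free-energy barrier moves: in each reaction one species becomes one saddle point. What is left of the last step once the standard state is set aside, -0.1 in the first reaction and -0.1 kcal/mol in the second, is the low modes' treatment after Grimme.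

Now the two drawings side by side. Both starting molecules carry a hydroxyl group on an alkene carbon and a nitrogen that bears hydrogen, both have methyl groups on a double bond, and both hold eleven bonds to hydrogen. They part in much else. The ring closure joins two carbon atoms, makes a ring of four and two stereocentres, and ends in a product drawn uncharged. The hydrogen shift makes no ring, takes one atom from one carbon to another, and ends in a product drawn with a plus and a minus charge. The diene has two double bonds at the start and one at the end. The other molecule has one double bond at the start and one at the end, in a new place. In the ring closure the amino group rides along as a substituent. In the hydrogen shift the nitrogen lies in the chain between the carbon that gives up the hydrogen and the carbon that takes it.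

Reading the changing bonds off the two drawings, one or more of the bonds that form or break in the second reaction end at a hydrogen atom, in the first reaction none does; both start from one molecule and end as one. For the hydrogen shift and the ring closure the calculation finds that zero-point energy shifts the second reaction's barrier by -3.2 and the first reaction's by -1.3 kcal/mol; 1.9 kcal/mol lies between the two steps, and the lower one is the second reaction's. Eleven bonds to hydrogen stand in each starting molecule as drawn, and above 2,500 cm-1 the first reaction has eleven modes in the reactant and eleven at the saddle point, the second eleven and ten; in both the first count equals the number of bonds to hydrogen atoms; C1-H1, the one bond to hydrogen that breaks in the second reaction, stands beside one such mode that is missing at its saddle point; the first reaction has no bond to hydrogen that breaks and keeps every such mode. Taking the ring closure and then the hydrogen shift, of the two zero-point steps the modes above 2,500 cm-1 give -0.6 in the first reaction and -4.1 kcal/mol in the second, 3.5 kcal/mol apart, the lower in the second reaction; all other modes together give -0.7 in the first and +0.9 kcal/mol in the second. Here a carbon-carbon ring closure stands beside a hydrogen shift, and in this pair, as in 79 of 100 of its kind, the lower zero-point step is that of the reaction with a hydrogen among the atoms whose bonds form or break. In the second reaction the bond to hydrogen that is being broken has lost its stiff stretch at the saddle point: that motion has become the way over the barrier; half a quantum of a stretch near 3,000 cm-1, some 4 kcal/mol, is no longer there to be paid. Back at the diene that becomes a cyclobutene, among the 2,894 reactions from one molecule with no hydrogen among the atoms whose bonds form or break, whose changing bonds close a ring of four, the zero-point step has a median of -1.9 and its first and last tenth at -3.3 and -0.8 kcal/mol: the first reaction's, -1.3 kcal/mol, lies between these two tenths. Turning to the methyl hydrogen that ends on the alkene carbon, -3.2 kcal/mol is the second reaction's zero-point step; the 830 reactions from one molecule, where a hydrogen goes from carbon to carbon, have a median of -3.7, with the first tenth at -5.2 and the last at -2.7 kcal/mol: it lies between the two tenths. Between the ring closure and the hydrogen shift the computed result is that the second reaction's barrier is the higher in both: by 3.0 kcal/mol in electronic energy and by 1.4 kcal/mol in free energy (low modes after Grimme, 1 M), a gap narrower by 1.6 kcal/mol.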